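The difluoromethyl member is drawn as `[CH3:3][OH:5].FC(F)C[CH:9]=[O:1]>>[CH2:3]=[O:5].FC(F)C[CH2:9][OH:1]`, and the 4-cyanophenyl member as `[CH3:3][OH:5].N#Cc1ccc(C[CH:9]=[O:1])cc1>>[CH2:3]=[O:5].N#Cc1ccc(C[CH2:9][OH:1])cc1`. The pair shown is made of two reactions of a single class: from left to right as drawn, an uncatalysed transfer of two hydrogens from an alcohol to a carbonyl group each time.

The single change between the two structures is one group: a difluoromethyl group in the difluoromethyl member, a 4-cyanophenyl group in the 4-cyanophenyl member. In both members the left-hand side holds methanol, with H3 on C3 and H5 on O5, and an aldehyde whose carbonyl group joins C9 and O1. The right-hand side holds formaldehyde, built on C3 and O5, and a primary alcohol in which C9 carries the former H3 and O1 carries the former H5. The new bonds of the right-hand side are H3-C9 and H5-O1; H3-C3 and O5-H5 are gone. C3-O5 rises to a double bond, and C9-O1 drops to a single bond. The changed group belongs to the molecule of C9 and O1, on the left-hand side and on the right-hand side alike; the molecule of C3 and O5 lacks it. On each side the group stands on an unlabelled methylene carbon bonded to C9, and that carbon separates it from C9. In the 4-cyanophenyl member, the ring carbon para to this methylene carbon bears the cyano group.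

The four reaction energies are electronic energies, computed at B3LYP-D3(BJ)/def2-SVP; structures are not part of the comparison: reactants and products are the gas-phase ones in both media; two reaction energies within 1.0 kcal/mol of each other are too close to call; otherwise the more negative one is named as the lower; right-hand side less left-hand side, taken between the separate, relaxed molecules of the two sides: that is either member's reaction energy. The reaction energies in the gas phase are 1.7 kcal/mol (the difluoromethyl member) and 2.6 kcal/mol (the 4-cyanophenyl member): a difference of 0.9 kcal/mol, too close to call. The difluoromethyl member has a reaction energy of 3.2 kcal/mol in a conductor-like polarizable continuum model of acetonitrile, the 4-cyanophenyl member one of 4.3 kcal/mol; the two differ by 1.1 kcal/mol, with the difluoromethyl member the lower. On paper, the 4-cyanophenyl member's reaction forwards and the difluoromethyl member's backwards add up to an exchange, whose energy is the 4-cyanophenyl member's reaction energy less the difluoromethyl member's. Between the gas phase and the conductor-like model of acetonitrile the shifts in reaction energy are +1.5 kcal/mol for the difluoromethyl member, +1.7 kcal/mol for the 4-cyanophenyl member; the difference was +0.9 kcal/mol and becomes +1.1 kcal/mol: a change of 0.2 kcal/mol. The count for this class covers 242 pairs built from 215 reactions: 0.5 kcal/mol is the median size of a difference's change, 0.8 kcal/mol that of a reaction energy's shift; in eight pairs out of ten the change is 1.1 kcal/mol or less; ranking is possible in the gas phase for 153 pairs: in the conductor-like model of acetonitrile the ranking comes out the same in 143, opposite in none, too close to call in 10; this pair was itself counted. If the pair is a new one of this class, take the difference as it stands in the gas phase and use that value in the conductor-like model of acetonitrile: eight pairs out of ten stay within 1.1 kcal/mol; in 143 of the 153 ranked pairs the lower member stays the same; single reaction energies are shifted more, but less than twice as much: 0.8 kcal/mol against 0.5 kcal/mol in the median; whether the continuum model is right in itself, these counts do not say. This pair: a change of 0.2 kcal/mol in the difference, within the 1.1 kcal/mol that covers eight pairs in ten; no ranking can be given in the gas phase; in the conductor-like model of acetonitrile the difluoromethyl member is the lower.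

How often such an estimate holds was counted on some computed cases of the class; for further cases it may hold less often.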